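Look at the two molecules on the board before you touch any energy. One is `CCS/[CH:6]=[CH:8]/[CH:7]=[CH2:4]`. Its chain runs from C6 through C8 and C7 to C4. An ethylthio group sits on C6, so the sulfur is bonded straight to a reacting carbon, while C4 at the far end is a bare methylene and carries no group at all. The other is `N#C[C:5](C#N)=[CH2:2]`. Here both cyano groups sit on C5, and C2 is a bare methylene as well. So each molecule brings one substituted end and one bare end.

What can happen when they meet? Two ways of joining are open, and each closes a six-membered ring. The meta path makes C4-C5 and C6-C2: `CCS/[CH:6]=[CH:8]/[CH:7]=[CH2:4].N#C[C:5](C#N)=[CH2:2]>>CCS[C@H:6]1[CH:8]=[CH:7][CH2:4][C:5](C#N)(C#N)[CH2:2]1`. The ortho path makes C4-C2 and C6-C5: `CCS/[CH:6]=[CH:8]/[CH:7]=[CH2:4].N#C[C:5](C#N)=[CH2:2]>>CCS[C@@H:6]1[CH:8]=[CH:7][CH2:4][CH2:2][C:5]1(C#N)C#N`. In the meta product C2 stands between C6 and C5; in the ortho product C6 and C5 are neighbours. On both paths C7-C8 rises to a double bond, and C4-C7 and C8-C6 each drop to a single bond. The bond C5-C2 drops to a single bond too.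

What could you say from the structures alone? The forecaster reasoned that the sulfur would push electron density along the chain and make C4 the most nucleophilic carbon. It reasoned that the two cyano groups would pull density onto C5 and leave C2 the most electrophilic site. The forecaster argued that the meta path would pair mismatched polarities. It thought that the sulfur would no longer stabilize the positive end on the meta path. The forecaster expected that matching C4 with C2 would give the ortho path the lower barrier. The forecaster guessed the width of that gap too.

Here the level is ωB97M-V/def2-TZVP//B3LYP-D3(BJ)/def2-SVP in the gas phase, energies are told in electronic energy and a barrier is measured from the separated molecules, save where something else is named. On the order of the two barriers, the blind forecast that the ortho path would have the lower barrier holds: the barrier in electronic energy above the separated molecules at ωB97M-V/def2-TZVP//B3LYP-D3(BJ)/def2-SVP in the gas phase on the meta path, 14.8 kcal/mol, is higher than that on the ortho path, 6.9 kcal/mol. The blind forecast of 3.0 kcal/mol for the gap by which the ortho path would lie below the other, both barriers taken in electronic energy above the separated molecules at ωB97M-V/def2-TZVP//B3LYP-D3(BJ)/def2-SVP in the gas phase, came out 4.9 kcal/mol too small. Side by side, the barrier in electronic energy above the separated molecules at ωB97M-V/def2-TZVP//B3LYP-D3(BJ)/def2-SVP in the gas phase of the meta path lies 7.9 kcal/mol above that of the ortho path. The ortho path is favoured over the meta path, of the paths computed.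

Now follow each path to its transition state. The reacting atoms form a ring of six atoms on both paths. By bond order is meant the Wiberg bond order in the IAO basis, by charge the IAO charge, at B3LYP-D3(BJ)/def2-SVP. Start with the meta path, which has 2.43 Å for C4-C5 and 2.05 Å for C6-C2 at the meta transition state. At the meta transition state, C6-C2 is further along than C4-C5. Turn to the ortho path, where the optimised structure has 2.04 Å for C4-C2 and 2.88 Å for C6-C5 at the ortho transition state. At the ortho transition state, C6-C5 is less advanced than C4-C2. How far along the two paths do these structures stand? The transition state is early in both paths.

One more pair of barriers belongs here: the barrier in electronic energy above the separated molecules at B3LYP-D3(BJ)/def2-SVP in the gas phase on the meta path, 8.9 kcal/mol, is higher than that on the ortho path, -1.6 kcal/mol. Where do the products come out? The reaction energy in electronic energy between the separate, relaxed molecules of the two sides at ωB97M-V/def2-TZVP//B3LYP-D3(BJ)/def2-SVP in the gas phase on the meta path, -44.7 kcal/mol, is higher than that on the ortho path, -45.8 kcal/mol.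

Now you can ask what sets the two transition states apart. Look at the sulfur-bearing carbon: the charge on C6 at the ortho transition state, -0.21 e, and that at the meta transition state, -0.20 e, are about the same. Then look at the methylene end of the chain: the charge on C4 at the ortho transition state, -0.27 e, is more negative than that at the meta transition state, -0.23 e. Does the barrier go with the charge on C4 at the transition state?

In this pair the lower barrier in electronic energy above the separated molecules at ωB97M-V/def2-TZVP//B3LYP-D3(BJ)/def2-SVP in the gas phase goes with the more negative charge on C4 at the transition state.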